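What could the forecaster see? It saw the reaction as drawn, `O[O-:9].CC(C)[CH2:4][S+:5](C)C>>CC(C)[CH2:4][O:9]O.C[S:5]C`. It saw which bonds change as well, along with the level and the medium. Every number of the calculation stayed hidden from it.

The step drawn here, read from left to right, is a bimolecular nucleophilic substitution at an onium salt by an anion. Partner A is `[O-:9]O`, which bears O9, and partner B is `CC(C)[CH2:4][S+:5](C)C`, which bears C4 and S5. The drawing itself tells a few things. O9 carries the negative charge and is bound to a second oxygen, which bears a hydrogen. C4 is a methylene carbon joined to S5 on one side and, on the other, to a carbon with two methyl groups. S5 carries the positive charge and holds two methyl groups besides C4. O9-C4 forms and C4-S5 breaks, and S5 comes away with its two methyl groups as a neutral molecule.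

How high should the barrier be, judged from these structures alone? The forecaster reasoned that the anion and the cation would sit as a tight pair, and that the polar medium would stabilise this pair strongly. The forecaster argued that the transition state would lose part of that attraction. The branch next to C4 was thought to raise the barrier somewhat. The forecaster reasoned that repulsion from the neighbouring oxygen lone pairs would lift the attacking pair in energy, and that this would lower the barrier. S5 with its methyl groups should be an excellent leaving group, and the forecaster judged the attacking anion to be strong. The forecaster concluded with one figure for the barrier, counted from the tight pair. And how should the transition state look? The forecaster pictured a central one. The forecaster expected a stretched C4-S5 and a fairly long O9-C4, and it guessed a value for each distance.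

Each of these claims needs testing, so the path comes before anything else. Is there one saddle point to examine, or several? The path has a single stage, and its transition state has a single imaginary frequency of 437i cm-1.

How far apart are the reacting atoms there? On the breaking side the optimised structures have a C4-S5 distance of 1.84 Å at the reactant end of the path and a C4-S5 distance of 2.23 Å at the transition state. The forecast of 2.32 Å for C4-S5 came out 0.09 Å too long, which counts as a hit. On the forming side the calculation sets an O9-C4 distance of 1.43 Å at the product end of the path beside an O9-C4 distance of 2.21 Å at the transition state. The forecast of 2.08 Å for O9-C4 came out 0.13 Å too short, which counts as a hit.

Distances leave a further question: how much bonding is present at that point? Bond orders are Wiberg bond orders in the IAO basis and charges are IAO charges, at B3LYP-D3(BJ)/ma-def2-SVP (with p functions on hydrogen). The transition state carries an O9-C4 bond order of 0.27 at the transition state and a C4-S5 bond order of 0.56. O9-C4 stands at 27% of its change in bond order, and C4-S5 stands at 41% of its change in bond order. The two forming and breaking bonds have made 34% of their change in bond order on average. As for its position along the path, the blind forecast that the transition state would be central does not hold: the transition state is early.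

What moves in the imaginary mode? Of the stretching of the two forming and breaking bonds in the imaginary mode, O9-C4 makes up 54%. How much charge has crossed between the partners by then? Partner A has given up 0.24 e of charge at the transition state. Which pair of frontier orbitals stands closer? The calculation has the HOMO of partner A at -4.7 eV at B3LYP-D3(BJ)/ma-def2-SVP (with p functions on hydrogen) and the LUMO of partner B at -0.4 eV at B3LYP-D3(BJ)/ma-def2-SVP (with p functions on hydrogen). The gap from the HOMO of partner B to the LUMO of partner A at B3LYP-D3(BJ)/ma-def2-SVP (with p functions on hydrogen), 10.4 eV, is larger than the gap from the HOMO of partner A to the LUMO of partner B at B3LYP-D3(BJ)/ma-def2-SVP (with p functions on hydrogen), 4.3 eV.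

That leaves the energy, and a count of energy needs its terms fixed. Here the level is ωB97X-D/def2-TZVP//B3LYP-D3(BJ)/ma-def2-SVP (with p functions on hydrogen) in a conductor-like polarizable continuum model of acetonitrile, energies are told in electronic energy and a barrier is measured from the complex of the two partners, save where something else is named; the geometries were optimised in that medium too. What does it cost to bend each partner into its shape at the saddle point? The electronic distortion energy of partner B at B3LYP-D3(BJ)/ma-def2-SVP (with p functions on hydrogen) in a conductor-like polarizable continuum model of acetonitrile, 15.9 kcal/mol, is larger than that of partner A, 0.3 kcal/mol. Against that cost stands an electronic interaction energy of -9.3 kcal/mol between the two distorted partners at the transition state at B3LYP-D3(BJ)/ma-def2-SVP (with p functions on hydrogen) in a conductor-like polarizable continuum model of acetonitrile. Counted from the separated molecules, the calculation has a barrier that comes to 6.8 kcal/mol in electronic energy above the separated molecules at B3LYP-D3(BJ)/ma-def2-SVP (with p functions on hydrogen) in a conductor-like polarizable continuum model of acetonitrile. Across the whole step there is a reaction energy of -33.8 kcal/mol in electronic energy between the minima at the two ends of the path at ωB97X-D/def2-TZVP//B3LYP-D3(BJ)/ma-def2-SVP (with p functions on hydrogen) in a conductor-like polarizable continuum model of acetonitrile. How high is the climb from the complex of the two partners? The computed path arrives at a barrier that comes to 18.4 kcal/mol in electronic energy above the complex of the two partners at ωB97X-D/def2-TZVP//B3LYP-D3(BJ)/ma-def2-SVP (with p functions on hydrogen) in a conductor-like polarizable continuum model of acetonitrile. The blind forecast of 18.0 kcal/mol for the barrier in electronic energy above the complex of the two partners at ωB97X-D/def2-TZVP//B3LYP-D3(BJ)/ma-def2-SVP (with p functions on hydrogen) in a conductor-like polarizable continuum model of acetonitrile came out 0.4 kcal/mol too low, which counts as a hit.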